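Before any energy, what do the structures show? In `O=c1o[cH:9][c:3](C(F)(F)F)[cH:8][cH:1]1.CO[C:5]#[CH:2]>>CO[C:5]1=[CH:2][C@@H:9]2OC(=O)[C@H:1]1[CH:8]=[C:3]2C(F)(F)F`, C9 is bonded to the ring oxygen and to C3, and C3 carries the trifluoromethyl group. C1 is bonded to the carbonyl carbon and to C8. On the other partner, C5 carries the methoxy group and C2 is the terminal carbon with its hydrogen. C1-C5 and C9-C2 are the two bonds that form. C1-C8 drops to a single bond, C3-C9 drops to a single bond, C2-C5 drops from a triple to a double bond and C8-C3 rises to a double bond. The step drawn here, read from left to right, is a Diels-Alder reaction of a 2-pyrone with an alkyne.

What would one predict from this alone? The forecaster reasoned that the methoxy group made the alkyne electron-rich and that the carbonyl and trifluoromethyl groups made the ring electron-poor. That pairing should lower the barrier. The forecaster argued that the ring still had to give up its delocalization and that the alkyne had to bend. Two new sigma bonds in place of two pi bonds should release a great deal of energy. The forecaster expected the lost conjugation and the bicyclic bridge to reduce that gain. It judged that the reaction would stay clearly exothermic.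

How high is the barrier, then, and on what terms? The level is ωB97M-V/def2-TZVP//B3LYP-D3(BJ)/def2-SVP in the gas phase and the energies are given in electronic energy, unless something else is named; a barrier is counted from the separated molecules. The calculation gives a barrier of 21.6 kcal/mol in electronic energy above the separated molecules at ωB97M-V/def2-TZVP//B3LYP-D3(BJ)/def2-SVP in the gas phase. As for the climb, the blind forecast of 23.0 kcal/mol for the barrier in electronic energy above the separated molecules at ωB97M-V/def2-TZVP//B3LYP-D3(BJ)/def2-SVP in the gas phase lies 1.4 kcal/mol over the calculated value and counts as a hit.

What if the count starts elsewhere? The minimum at the reactant end of the path is a second starting point. Counted from there, the same saddle point has a barrier of 27.8 kcal/mol in electronic energy above the complex of the two partners at ωB97M-V/def2-TZVP//B3LYP-D3(BJ)/def2-SVP in the gas phase. And how far apart do the two zeros lie on the level of the geometries? Counted from the complex of the two partners the barrier in electronic energy at B3LYP-D3(BJ)/def2-SVP in the gas phase is 8.4 kcal/mol higher than counted from the separated molecules. One caution: in a basis of this size each partner borrows the other's basis functions once the two are close, which lowers the complex and the transition state by a few kcal/mol against the separated molecules (basis-set superposition).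

What happens if the geometries stay fixed and only the method changes? The barrier in electronic energy above the separated molecules in the gas phase, always with the saddle point and the minima on both sides as optimised at B3LYP-D3(BJ)/def2-SVP, comes to 14.8 kcal/mol at B3LYP-D3(BJ)/def2-SVP, 13.3 kcal/mol at B3LYP-D3(BJ)/6-31G(d), 18.7 kcal/mol at B3LYP-D3(BJ)/def2-TZVP, 20.4 kcal/mol at ωB97X-D/6-311+G(d,p) and 21.6 kcal/mol at ωB97M-V/def2-TZVP. Taking each change in turn, in electronic energy in the gas phase, the change from B3LYP-D3(BJ)/def2-SVP to B3LYP-D3(BJ)/6-31G(d)//B3LYP-D3(BJ)/def2-SVP lowers the barrier, counted from the separated molecules, by 1.5 kcal/mol. Then, in electronic energy in the gas phase, the change from B3LYP-D3(BJ)/def2-SVP to B3LYP-D3(BJ)/def2-TZVP//B3LYP-D3(BJ)/def2-SVP raises the barrier, counted from the separated molecules, by 3.9 kcal/mol. The third comparison is this: in electronic energy in the gas phase, the change from B3LYP-D3(BJ)/def2-SVP to ωB97X-D/6-311+G(d,p)//B3LYP-D3(BJ)/def2-SVP raises the barrier, counted from the separated molecules, by 5.6 kcal/mol.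

Does a surrounding continuum move the barrier? Going from the gas phase to a conductor-like polarizable continuum model of toluene at B3LYP-D3(BJ)/def2-SVP, in electronic energy, moves the barrier, counted from the separated molecules, by 0.5 kcal/mol, which counts as about the same, and going from the gas phase to the SMD (solvation model based on density) continuum model of toluene at B3LYP-D3(BJ)/def2-SVP, in electronic energy, moves the barrier, counted from the separated molecules, by 0.3 kcal/mol, which counts as about the same. The polar medium remains to be checked: going from the gas phase to a conductor-like polarizable continuum model of acetonitrile at B3LYP-D3(BJ)/def2-SVP, in electronic energy, moves the barrier, counted from the separated molecules, by 0.8 kcal/mol, which counts as about the same, and going from the gas phase to the SMD (solvation model based on density) continuum model of acetonitrile at B3LYP-D3(BJ)/def2-SVP, in electronic energy, moves the barrier, counted from the separated molecules, by 0.1 kcal/mol, which counts as about the same.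

Where does the step lead? The path ends with a reaction energy of -40.5 kcal/mol in electronic energy between the minima at the two ends of the path at ωB97M-V/def2-TZVP//B3LYP-D3(BJ)/def2-SVP in the gas phase. The geometry method has a reaction energy of -36.4 kcal/mol in electronic energy between the minima at the two ends of the path at B3LYP-D3(BJ)/def2-SVP in the gas phase. The two sides show a reaction energy of -51.7 kcal/mol in electronic energy between the separate, relaxed molecules of the two sides at ωB97M-V/def2-TZVP//B3LYP-D3(BJ)/def2-SVP in the gas phase. The blind forecast of -27.0 kcal/mol for the reaction energy in electronic energy between the separate, relaxed molecules of the two sides at ωB97M-V/def2-TZVP//B3LYP-D3(BJ)/def2-SVP in the gas phase lies 24.7 kcal/mol over the calculated value.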